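The forecaster reasoned that a dipole with a carbon end and an anionic nitrogen end would add across the alkene in one kinetic act, closing a five-membered ring. The forecaster judged the dipole to be highly reactive and unencumbered, and it reasoned that the frontier gap toward the alkene would be small. The barrier was therefore expected to be low in absolute terms. The forecaster argued that the ester oxygen would push electron density onto the terminal alkene carbon, which should leave the oxygen-bearing carbon with the greater weight in the empty orbital. The carbon end of the dipole was thought to be its most nucleophilic atom, so its contact with the oxygen-bearing carbon was expected to be the dominant interaction. That carbon-carbon contact should thus be the shorter of the two at the saddle point, while the nitrogen-carbon contact was expected to remain longer. The forecaster thought the nitrogen end would be the less effective at bonding. It reasoned that this placement of the ester group would cost something extra, and the barrier guess should be read with that in mind. Ring formation was expected to release much energy, and the forecaster inferred that the saddle point would come early.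

The structures as drawn fix the bookkeeping. The reaction is `[CH:1]#[N+:8][NH-:2].CC(=O)O[CH:4]=[CH2:5]>>CC(=O)O[C@@H:4]1[CH:1]=[N:8][NH:2][CH2:5]1`, and partner A is `[CH:1]#[N+:8][NH-:2]`, which bears C1, N2 and N8, and partner B is `[CH2:5]=[CH:4]OC(C)=O`, which bears C4 and C5. C1-C4 forms and N2-C5 forms, and the acetate group stays on C4 in the product `CC(=O)O[C@@H]1C=NNC1`, whose ring counts five atoms as drawn.

Geometry comes before energy. The optimised saddle point, identified by a single imaginary frequency of 444i cm-1, has C1-C4 measuring 2.31 Å at the transition state. On this distance, the forecast of 2.22 Å for C1-C4 is 0.09 Å shorter than the calculated value and counts as a hit. The other new contact appears as N2-C5 measuring 2.31 Å. The forecast of 2.50 Å for N2-C5 is 0.19 Å longer than the calculated value. For reference, the finished ring has C1-C4 measuring 1.51 Å at the product end of the path and N2-C5 measuring 1.47 Å.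

How much bonding these distances carry requires a definition: the bond orders are of Wiberg's kind, in the IAO basis and the charges are IAO charges, at B3LYP-D3(BJ)/def2-SVP. By that yardstick the bond order of C1-C4 at the transition state, 0.28, and that of N2-C5, 0.27, are about the same. The calculation also yields a synchronicity of 1.00 at the transition state, and the path has a single stage. Within the reacting frame, the alkene shows a C4-C5 bond order of 1.63 at the transition state, and the dipole shows a C1-N8 bond order of 2.13. Charge flow between the fragments is recorded too: partner A has given up 0.05 e of charge at the transition state. As to the advance of the new bonds, the two forming bonds have made 27% of their change in bond order on average at the transition state. Concerning the position of the saddle point along the path, the blind forecast that the transition state would be early holds: the transition state is early.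

The energies need their convention stated once: barriers are counted from the separated molecules; unless something else is named they are given in electronic energy, in the gas phase, at ωB97M-V/def2-TZVP//B3LYP-D3(BJ)/def2-SVP. The orbital picture of the isolated molecules includes a gap of 6.1 eV from the HOMO of partner A to the LUMO of partner B at B3LYP-D3(BJ)/def2-SVP and a gap of 6.3 eV from the HOMO of partner B to the LUMO of partner A at B3LYP-D3(BJ)/def2-SVP. A decomposition at the geometry level is available: the 13.2 kcal/mol of electronic energy to distort partner A, the 8.6 kcal/mol of electronic energy to distort partner B and the electronic interaction energy of -15.1 kcal/mol between them add up to the barrier of 6.7 kcal/mol in electronic energy above the separated molecules at B3LYP-D3(BJ)/def2-SVP in the gas phase. The overall change is a reaction energy in electronic energy between the separate, relaxed molecules of the two sides at ωB97M-V/def2-TZVP//B3LYP-D3(BJ)/def2-SVP in the gas phase that comes to -67.1 kcal/mol. The continuum treatments were also examined, and going from the gas phase to the SMD (solvation model based on density) continuum model of acetonitrile at B3LYP-D3(BJ)/def2-SVP, in electronic energy, raises the barrier, counted from the separated molecules, by 2.0 kcal/mol. The choice of functional matters for the number itself: keeping the structures of the saddle point and of the minima on both sides as B3LYP-D3(BJ)/def2-SVP gave them, the barrier in electronic energy above the separated molecules in the gas phase is 6.7 kcal/mol at B3LYP-D3(BJ)/def2-SVP, 12.2 kcal/mol at B3LYP/6-31G(d), 6.6 kcal/mol at M06-2X/6-31G(d), 12.7 kcal/mol at ωB97X-D/def2-TZVP and 10.2 kcal/mol at ωB97M-V/def2-TZVP. With regard to that last figure, the blind forecast of 12.0 kcal/mol for the barrier in electronic energy above the separated molecules at ωB97M-V/def2-TZVP//B3LYP-D3(BJ)/def2-SVP in the gas phase lies 1.8 kcal/mol over the calculated value and counts as a hit.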